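In `O=[C:4]1[C@H:10]2[CH:5]=[C:6](C(F)(F)F)[C@@H:2]([O:3]1)[CH:11]=[C:9]2Br>>O=[C:4]=[O:3].FC(F)(F)[c:6]1[cH:5][cH:10][c:9](Br)[cH:11][cH:2]1` the trifluoromethyl group sits on C6, next to C2, and the bromine sits on C9, next to C10. C2 and C10 each carry one hydrogen, and C4 carries the carbonyl oxygen. As drawn, from left to right, this step is a retro-Diels-Alder loss of carbon dioxide from the bicyclic adduct of a 2-pyrone and an alkyne.

What is the molecule on the left? `O=[C:4]1[O:3][C@H:2]2[CH:11]=[C:9](Br)[C@@H:10]1[CH:5]=[C:6]2C(F)(F)F` is a bicyclic lactone with C2 and C10 as its bridgeheads. Three bridges of two atoms join them: C4 with O3, C5 with C6, and C9 with C11.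

What stands on the right? `O=[C:4]=[O:3]` is carbon dioxide, made of C4, O3 and the carbonyl oxygen. `FC(F)(F)[c:6]1[cH:5][cH:10][c:9](Br)[cH:11][cH:2]1` is a substituted benzene whose six-membered ring runs through C2, C6, C5, C10, C9 and C11, with the bromine para to the trifluoromethyl group.

Which bonds are gone, and which are new? C10-C4 breaks and C2-O3 breaks; these two bonds are the links between the atoms of the carbon dioxide and the six ring carbons. No bond forms between atoms that were apart in the reactant. Between atoms already joined, O3-C4 rises to a double bond, and C10-C5, C10-C9, C6-C2 and C2-C11 gain double-bond character as bonds of the benzene ring. C5-C6 and C9-C11, drawn double in the reactant, are ring bonds of the benzene in the product.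

The energies are electronic, in the gas phase; only the level of the energy changes: the geometries are those of B3LYP-D3(BJ)/def2-SVP; by reaction energy is meant the difference between the separate, relaxed molecules of the two sides. At B3LYP-D3(BJ)/def2-SVP this step's reaction energy is -49.0 kcal/mol; at ωB97M-V/def2-TZVP it is -45.8 kcal/mol: a shift of +3.2 kcal/mol. Over 367 counted steps of this class, the median shift is +3.6 kcal/mol and eight of ten fall between +3.0 kcal/mol and +4.4 kcal/mol; this step is among those counted and lies inside that span. On a further step of the class, its reaction energy at B3LYP-D3(BJ)/def2-SVP plus 3.6 kcal/mol stands for the one at ωB97M-V/def2-TZVP, allowing 0.8 kcal/mol, that span's farthest reach from its median; it is the shift's spread that the margin measures: how near either level comes to the true value is another matter. This step by the rule: -49.0 kcal/mol plus 3.6 kcal/mol comes to -45.4 kcal/mol, where ωB97M-V/def2-TZVP gives -45.8 kcal/mol; 0.4 kcal/mol apart, inside the margin.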